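Student: How do I judge, from the drawing alone, what it costs this aminocyclobutenol to split off a hydrogen molecule?

Tutor: Let us put it as a proper problem. Take the reaction `O[C:3]1=[C:7]([NH2:8])C[CH2:9]1>>[H]/[N:8]=[C:7]1\C[CH:9]=[C:3]1O.[H][H]`. Energies are given in electronic energy at B3LYP-D3/TZVP in the gas phase, unless something else is named, and a barrier is counted from the reactant as the data set optimised it on its own. The energies are the RGD1 data set's own, at B3LYP-D3/TZVP; the set assigned the saddle point to this reaction with a trained classifier and reports no path followed from it at a DFT level; bond orders and charges are ours, at B3LYP-D3(BJ)/def2-SVP on the data set's geometries. How high is the barrier, and where between reactant and products does the transition state stand?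

Now the solution, beginning with the drawings. The reactant `[NH2:8][C:7]1=[C:3](O)[CH2:9]C1` is a four-membered carbon ring. C3 bears the hydroxyl group and is doubly bonded to C7, which bears the amino group N8. C9 is a ring methylene carbon bonded to C3. In the products, `[H]/[N:8]=[C:7]1\C[CH:9]=[C:3]1O` and `[H][H]`, one hydrogen of N8 and one hydrogen of C9 are gone from the ring compound and are bonded to each other.

That fixes the list of bonds. C9-H9 breaks, N8-H8 breaks, and H8-H9 forms. Inside the skeleton the double bonds shift: C9-C3 rises to a double bond, C3-C7 drops to a single bond, and C7-N8 rises to a double bond. Counting round H9, C9, C3, C7, N8 and H8, the reacting atoms form a ring of six atoms.

What does the saddle point look like in distances? The calculation gives H8-H9 at 1.08 Å and C9-H9 at 1.55 Å and N8-H8 at 1.38 Å at the transition state.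

How far has each bond to hydrogen changed there? For that, bond orders are Wiberg bond orders in the IAO basis and charges are IAO charges, at B3LYP-D3(BJ)/def2-SVP on the data set's geometries. On the two breaking bonds, the bond order of C9-H9 at the transition state, 0.43, and that of N8-H8, 0.48, are about the same. The new bond appears as H8-H9 with a bond order of 0.42 at the transition state. Over all of them, the three forming and breaking bonds have made 48% of their change in bond order on average. On the position, the transition state is central.

Has the carbon and nitrogen skeleton changed as well? The calculation gives C9-C3 with a bond order of 1.33 at the transition state, C3-C7 with a bond order of 1.28 and C7-N8 with a bond order of 1.42.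

Do the two hydrogens carry charge at the saddle point? The calculation gives a charge of -0.05 e on H9 and a charge of 0.06 e on H8.

How high is the climb? The calculation gives a barrier of 83.8 kcal/mol in electronic energy at B3LYP-D3/TZVP in the gas phase (above the reactant as the data set optimised it on its own).

Where do the products lie? The calculation gives a reaction energy of 29.5 kcal/mol in electronic energy at B3LYP-D3/TZVP in the gas phase (between the molecules of the two sides, each as the data set optimised it on its own).

And what does the way back cost, the addition of the hydrogen molecule to the imine product? For that the calculation gives a reverse barrier of 54.2 kcal/mol in electronic energy at B3LYP-D3/TZVP in the gas phase (above the separate products, each as the data set optimised it on its own).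

Answer: a barrier of 83.8 kcal/mol in electronic energy at B3LYP-D3/TZVP in the gas phase (above the reactant as the data set optimised it on its own); a central transition state.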